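What happens to this fluorinated cation, and how far does the number for its barrier depend on how it is computed?

Let us begin with what stands around the reacting atoms in `CC(C)(C)[C:2]([C+](F)[CH:9]=[CH2:8])=[CH2:4]>>CC(C)(C)[C:2]1=C(F)[CH+:9][CH2:8][CH2:4]1`. The step drawn here, read from left to right, is a 4 pi electrocyclic ring closure of a pentadienyl cation.

The reactant, `[CH2:8]=[CH:9][C+](F)[C:2](=[CH2:4])C(C)(C)C`, is an open chain of five carbons, running C4, C2, the carbon bearing fluorine, C9 and C8, with a tert-butyl group as its one branch. The formal positive charge is drawn on the middle carbon of that chain, and the fluorine is attached directly to this same carbon. On one side of it stands C2, which carries the tert-butyl group. On the other side stands C9, which carries one hydrogen. Beyond these two atoms lie the ends of the chain: C4 is a methylene end double-bonded to C2, and C8 is a methylene end double-bonded to C9. Each end bears two hydrogens and no substituent. The carbon bearing fluorine lies two bonds from each end, and the tert-butyl group is attached at the atom next to C4.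

Now read across the arrow. C8-C4 forms, a new carbon-carbon bond between the two methylene ends. C8-C9 drops to a single bond, and C2-C4 drops to a single bond.

The product, `CC(C)(C)[C:2]1=C(F)[CH+:9][CH2:8][CH2:4]1`, is a five-membered carbon ring. In it, C4 and C8 are methylene groups joined to each other, C9 bears one hydrogen and the formal positive charge, and C2 bears the tert-butyl group and a double bond to the carbon carrying fluorine.

Geometries from B3LYP-D3(BJ)/def2-SVP; on them electronic energies in the gas phase, barriers from the reactant at its lowest located minimum. 10.0 kcal/mol at B3LYP-D3(BJ)/def2-SVP, 9.4 kcal/mol at B3LYP-D3(BJ)/def2-TZVP: this step's barrier moves by -0.6 kcal/mol between the two. Of its class 188 steps are computed alike: for them that move has a median of 0.0 kcal/mol, and eight of ten lie between -0.8 kcal/mol and +0.4 kcal/mol: this step lies inside that span. Between B3LYP-D3(BJ)/def2-SVP and B3LYP-D3(BJ)/def2-TZVP the class's median move is small, 0.0 kcal/mol: on a next step of this class computed alike it is the allowance that counts: 0.8 kcal/mol around the barrier at B3LYP-D3(BJ)/def2-SVP with the median added, as in eight of ten or more of these steps. On this step itself 10.0 kcal/mol with the median added gives 10.0 kcal/mol, 0.6 kcal/mol from the 9.4 kcal/mol at B3LYP-D3(BJ)/def2-TZVP: within that allowance; taken as it is, the barrier at B3LYP-D3(BJ)/def2-SVP misses that at B3LYP-D3(BJ)/def2-TZVP by 0.6 kcal/mol; this step is itself among the 188 steps counted.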